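Notes to self on this step, structures as drawn: `CC1[C@H](C[C@H](OS(=O)(O)=O)[C:6]#[CH:5])[C@@]2([C@@H](CC=1)C(C)(CCC2)C)C.[N:4](=[N+:1]=[N-:9])C1CCCCC1>>CC1=CC[C@@H]2[C@](CCCC2(C)C)([C@H]1C[C@H](OS(=O)(=O)O)[c:6]1[cH:5][n:9][n:1][n:4]1C1CCCCC1)C`. C5 carries one hydrogen and nothing else. C6, the other carbon of the triple bond, carries the substituent: the carbon next to C6 holds the sulfate ester group and a methylene link to the fused ring system. In the cyclohexyl azide, N4 carries the cyclohexyl ring, N1 is the central nitrogen and N9 is the terminal one, with no substituent.

Read left to right, the step is a cycloaddition of an azide to a terminal alkyne that gives the 1,5-triazole. The new bonds are C5-N9 and C6-N4. Both ends of C6-N4 carry a substituent, while C5 bears only its hydrogen and N9 bears nothing. The product holds a five-membered ring. In that ring C6 is bonded to N4 and C5 to N9, and N1 stands between N4 and N9.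

Open questions: how long is each new bond at the transition state, and how long in the product? Which of the two is the longer one at the saddle point? How large is the barrier, and where does the step finish? A neural network potential named OrbMol v2 supplied the structures and energies. The potential was trained to match ωB97M-V/def2-TZVPD. Geometries and energies both include a correction from a small network trained on related steps at the potential's target DFT level.

The optimised saddle point shows C5-N9 of length 2.01 Å and C6-N4 at 2.21 Å in the transition state. The new ring, for comparison, has C5-N9 at 1.35 Å at the end of the path and C6-N4 at 1.36 Å in the path's last minimum.

Now the energies. Numbers mean gas-phase electronic energy, measured from the complex of both partners. The climb comes out as a 24.5 kcal/mol barrier. On the product side, the computation gives a reaction energy that comes to -65.6 kcal/mol, from start to end of the path. One conformer and arrangement of the partners was followed, and a lower one is not ruled out.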